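Which bonds have to be made and broken in `N[C:7](=O)[NH:2]/[C:3](O)=[CH:9]/O>>[H]/[N:2]=[C:3](/O)[CH:9](O)[C:7](N)=O`?

Good question, and the labels answer it directly. C7-C9 has to form and N2-C7 has to break, while N2-C3 rises to a double bond and C3-C9 drops to a single bond. Steps of two public data sets, computed anew, with the same pattern of forming, breaking and order-changing bonds between the same elements make up its class.

Now let us read the reactant slowly, atom by atom. It is a urea with one substituted nitrogen. C7 is the carbonyl carbon, and it bears its oxygen and an amino group. N2 is the other nitrogen of the urea, and it bears one hydrogen and is bonded to both C7 and C3. From C3 on, the molecule is an enediol: C3 bears a hydroxyl group and is double-bonded to C9, and C9 bears a hydroxyl group and one hydrogen.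

So the four reacting atoms lie in a chain, C7, N2, C3, C9, with C7 at one end and C9 at the other. Neither the amino group nor the carbonyl oxygen on C7 has a bond that changes, and the same goes for the two hydroxyl groups and the two hydrogens on N2 and C9. What travels is the carbamoyl unit: C7, with its oxygen and amino group, leaves N2 and attaches to C9, the far end of the chain. At the saddle point, C7, N2, C3 and C9 form a ring of four atoms.

In the product `[H]/[N:2]=[C:3](/O)[CH:9](O)[C:7](N)=O`, C9 bears the carbamoyl unit as a primary amide, beside its hydroxyl group and its hydrogen. N2 bears its hydrogen and its double bond to C3.

Electronic energies in the gas phase, barriers from the minimum at the reactant end of the path; both levels on geometries from B3LYP-D3(BJ)/def2-SVP. -0.5 kcal/mol: by so much this step's barrier moves from M06-2X/def2-TZVP, 72.7 kcal/mol, to ωB97M-V/def2-TZVP, 72.2 kcal/mol. Its class, 196 steps computed alike, has a median of -1.6 kcal/mol for that change, with eight of ten from -2.2 kcal/mol to 0.0 kcal/mol: this step lies inside that span. The barrier at M06-2X/def2-TZVP with the class's median added came within 1.6 kcal/mol of the barrier at ωB97M-V/def2-TZVP in eight of ten or more of these steps: allow for as much on a next step of the class. On this step itself 72.7 kcal/mol with the median added gives 71.1 kcal/mol, 1.1 kcal/mol from the 72.2 kcal/mol at ωB97M-V/def2-TZVP: within that allowance; taken as it is, the barrier at M06-2X/def2-TZVP misses that at ωB97M-V/def2-TZVP by 0.5 kcal/mol; this step is one of the 196 steps counted.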